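Which bonds change in `CCC[N+:9]([BH-:1](C)C)=[C:3](C)C>>CCC[N:9]([B:1](C)C)[CH:3](C)C`, what is the molecule on each side of the step, and what can be carried from it to a further step? The bond to be made is H1-C3, and the bond to be broken is B1-H1. The step drawn here, read from left to right, is a hydride shift from boron to carbon in the Lewis adduct of a borane and an imine. The step starts from the Lewis adduct of the borane and the imine, and the B-N bond stays; the saddle point and the path are computed here for that adduct alone, in the gas phase. The reactant `CCC[N+:9]([BH-:1](C)C)=[C:3](C)C` is a single neutral molecule that bears two formal charges, a plus on N9 and a minus on B1. Its N9 is joined to C3 by a double bond, the one double bond in the molecule. B1 has four bonds, and one of them goes to H1, the one hydrogen on boron. Two methyl groups sit on B1, two methyl groups on C3, and a propyl group on N9. C3 carries no hydrogen on this side of the arrow. The product `CCC[N:9]([B:1](C)C)[CH:3](C)C` is again a single molecule, an aminoborane, and it bears no formal charge at any atom. The former H1 stands on C3 here, and C3 has four single bonds: it is the central carbon of an isopropyl group. C3-N9 drops to a single bond. B1 has three bonds here, and N9 has three single bonds. Energies, geometries and harmonic frequencies alike come from B3LYP-D3(BJ)/def2-SVP, gas phase; each reaction energy is the difference between the reactant and the product, each at its lowest located minimum: what the product side has, less what the reactant side has; in this class one molecule becomes another. This step has an electronic reaction energy of -29.6 kcal/mol; with zero-point energy it stands at -27.9 kcal/mol: a correction of +1.7 kcal/mol. Zero-point energy is what vibrations hold even at absolute zero; the number of molecules stays the same, so no free motion is traded for vibration: the correction comes from vibrations that have grown stiffer or softer. Taking every class together, over 14,077 computed steps in which one molecule becomes another, none larger than 26 non-hydrogen atoms, around a median of 0.0 kcal/mol, four in five of the corrections lie from -0.9 kcal/mol to +1.8 kcal/mol; so a step of no known class is estimated by its electronic reaction energy unchanged, with 1.8 kcal/mol as the margin. Counting this class alone, 90 steps give a median correction of +1.8 kcal/mol, four in five between +1.1 kcal/mol and +2.8 kcal/mol; this step lies inside that range. With the class known, add 1.8 kcal/mol to a further step's electronic reaction energy to get the one with zero-point energy, with a margin of 1.0 kcal/mol, that range's farthest reach from its median; the margins told here describe the correction's spread, not the reaction energy's accuracy. Here the rule by the count of molecules leaves -29.6 kcal/mol as it stands, and the calculation gives -27.9 kcal/mol: a gap of 1.7 kcal/mol, inside that rule's margin of 1.8 kcal/mol. The class's rule on this step: -29.6 kcal/mol plus 1.8 kcal/mol gives -27.8 kcal/mol, 0.1 kcal/mol from the computed -27.9 kcal/mol, inside the class's margin of 1.0 kcal/mol; of the two the class's rule lands nearer.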